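Take a look at the reaction on the board, `c1ccc([C:7]#[N+:2][CH2-:4])cc1.CO[CH:6]=[CH2:3]>>CO[C@H:6]1[CH2:4][N:2]=[C:7](c2ccccc2)[CH2:3]1`, and start with what sits at the reacting atoms. On the left, C7 carries a phenyl ring and a triple bond to N2, which bears the formal positive charge; N2 is joined to C4, a methylene end with the formal negative charge. On the right, C6 bears a methoxy group and one hydrogen, and its double bond runs to C3, a bare methylene end. The step drawn here, read from left to right, is a 1,3-dipolar cycloaddition of a nitrile ylide to an alkene. Which atoms join? Two bonds form: C7-C3 and C4-C6. And the alkene? C3-C6 drops to a single bond. What is new in the product, `CO[C@H:6]1[CH2:4][N:2]=[C:7](c2ccccc2)[CH2:3]1`? You get a five-membered ring of four carbons and one nitrogen, with no formal charges left. C7 now bears the phenyl ring and a double bond to N2, C3 and C4 are ring methylene groups, and C6, with its methoxy group and hydrogen, is a stereocentre as drawn. Geometries from B3LYP-D3(BJ)/def2-SVP; on them electronic energies in the gas phase, barriers from the separated molecules. From B3LYP-D3(BJ)/def2-SVP to ωB97M-V/def2-TZVP this step's barrier goes from 8.1 kcal/mol to 11.4 kcal/mol: by +3.3 kcal/mol. The median move among 250 steps of its class computed alike is +2.9 kcal/mol; between +2.4 kcal/mol and +3.5 kcal/mol fall eight of ten moves: this step lies inside that span. The class's median added to the barrier at B3LYP-D3(BJ)/def2-SVP estimates the barrier at ωB97M-V/def2-TZVP for a next step computed alike, 0.6 kcal/mol being the allowance: it held in eight of ten or more of these steps. If nothing is added, this step's barrier at B3LYP-D3(BJ)/def2-SVP is 3.3 kcal/mol off the one at ωB97M-V/def2-TZVP; the sum with the median, 11.0 kcal/mol, is 0.4 kcal/mol off, within the allowance. The 250 steps counted include this step.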